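How high is the barrier for this step, and what does its transition state look like: `C[CH:6]=[N+:1]=[N-:9].C[C:2](C1CCCC1)=[CH2:7]>>C[C@@H:6]1[N:1]=[N:9][C@:2](C)(C2CCCC2)[CH2:7]1`?

The forecaster's first thought on seeing these structures was that the two new bonds would not grow at the same pace. Before we follow that thought, let us name what we are looking at. The step drawn here, read from left to right, is a 1,3-dipolar cycloaddition of a diazo compound to an alkene. Partner A is `C[CH:6]=[N+:1]=[N-:9]`, which bears N1, C6 and N9, and partner B is `[CH2:7]=[C:2](C)C1CCCC1`, which bears C2 and C7. In partner A, C6 carries a methyl group and one hydrogen, and N1 stands between C6 and N9. In partner B, C7 is the methylene end of the double bond, and C2 bears a methyl group and a cyclopentyl ring. C6 bonds to C7 and N9 bonds to C2, so a ring of five atoms closes.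

Now back to the forecaster. The forecaster reasoned that C6 would add to an open methylene end and that C6-C7 could tighten. The forecaster pictured N9 approaching a carbon flanked by methyl and cyclopentyl and expected N9-C2 to stay long at the saddle point. For the barrier, the forecaster took the parent pair with no alkyl groups as a starting point. The forecaster reasoned that the methyl group on C6 should lift the orbital energy of the dipole a little and help. The forecaster argued that the two alkyl groups at C2 would make the alkene a poorer partner, both through its orbitals and through the approach to C2. The forecaster concluded that these effects should roughly cancel. The forecaster also concluded that a strongly exothermic step should pass through an early transition state, with long forming bonds and the alkene largely intact.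

So let us take your question in pieces, the shape of the saddle point and then its energy. The saddle point is a genuine one, with a single imaginary frequency of 456i cm-1. Look at the new carbon-carbon contact in the optimised structure, which has a C6-C7 distance of 2.26 Å at the transition state. The forecast of 2.20 Å for C6-C7 proved 0.06 Å too short, which counts as a hit. At the nitrogen end of the ring, the same structure has an N9-C2 distance of 2.33 Å. The forecast of 2.50 Å for N9-C2 proved 0.17 Å too long. For comparison, the finished ring has a C6-C7 distance of 1.54 Å at the product end of the path and an N9-C2 distance of 1.50 Å.

Distances alone give no scale, so we turn to bond orders as well. To say how each bond has changed we need a definition: charges are IAO charges and bond orders are Wiberg bond orders in the IAO basis, at B3LYP-D3(BJ)/def2-SVP. The new contacts appear as C6-C7 with a bond order of 0.34 at the transition state and N9-C2 with a bond order of 0.26. C6-C7 has covered 34% of the way to its product bond order, and N9-C2 has covered 27% of the way to its product bond order. Elsewhere among the reacting atoms, the same structure has C6-N1 with a bond order of 1.29, C7-C2 with a bond order of 1.58 and N1-N9 with a bond order of 2.26. The two forming bonds have made 31% of their change in bond order on average. The blind forecast that the transition state would be early holds: this is an early transition state. The calculation also reports a synchronicity of 0.89 at the transition state, and along the path the bonds change in one stage.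

Now for the second half of your question, the energy. Energies are given in electronic energy with zero-point energy at ωB97M-V/def2-TZVP//B3LYP-D3(BJ)/def2-SVP in the gas phase and a barrier is counted from the separated molecules, unless something else is named. A useful way in is to split the climb into what each partner pays to change shape and what the two win back from each other. Here, the 18.1 kcal/mol of electronic energy to distort partner A, the 7.0 kcal/mol of electronic energy to distort partner B and the electronic interaction energy of -14.2 kcal/mol between them add up to the barrier of 10.9 kcal/mol in electronic energy above the separated molecules at B3LYP-D3(BJ)/def2-SVP in the gas phase. Once the ring is closed, the step ends with a reaction energy of -38.5 kcal/mol between the separate, relaxed molecules of the two sides, in electronic energy with zero-point energy at ωB97M-V/def2-TZVP//B3LYP-D3(BJ)/def2-SVP in the gas phase. You may also wonder about a polar medium, and here going from the gas phase to the SMD (solvation model based on density) continuum model of acetonitrile at B3LYP-D3(BJ)/def2-SVP, in electronic energy, moves the barrier, counted from the separated molecules, by 0.3 kcal/mol: the two values count as about the same. For the height of the barrier itself, with the saddle point and the minima on both sides kept as optimised at B3LYP-D3(BJ)/def2-SVP, the barrier in electronic energy with zero-point energy above the separated molecules in the gas phase comes to 12.3 kcal/mol at B3LYP-D3(BJ)/def2-SVP, 15.5 kcal/mol at M06-2X/6-311+G(d,p), 14.2 kcal/mol at M06-2X/6-31G(d), 18.0 kcal/mol at M06-2X/def2-TZVP and 16.2 kcal/mol at ωB97M-V/def2-TZVP. The blind forecast of 15.0 kcal/mol for the barrier in electronic energy with zero-point energy above the separated molecules at ωB97M-V/def2-TZVP//B3LYP-D3(BJ)/def2-SVP in the gas phase proved 1.2 kcal/mol too low, which counts as a hit.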